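In `C[C:11]1=[C:7](Br)[C@@H:5]2[O:1][C:2](=O)[C@@:3]1(Cl)[CH:8]=[CH:9]2>>O=[C:2]=[O:1].C[c:11]1[c:3](Cl)[cH:8][cH:9][cH:5][c:7]1Br` the bonds that have to break are C3-C2 and C5-O1, and no bond forms between atoms not yet joined. The reactant is a lactone that holds a carbon ring of six atoms. Around that ring run C3, C11, C7, C5, C9 and C8, with double bonds between C11 and C7 and between C8 and C9. C2, which bears the carbonyl oxygen, and O1 link C3 to C5 as a third path between these two ring atoms. C3 bears a chlorine atom and C5 a hydrogen atom. Next to C3, C11 carries the methyl group; next to C5, C7 carries a bromine atom. C8 and C9 each bear a hydrogen atom. O1 and C2 leave with the carbonyl oxygen as carbon dioxide, in which O1-C2 rises to a double bond. The carbon ring becomes a benzene ring, in which C3 is left with its chlorine atom and two ring neighbours, and C5 with its hydrogen atom and two ring neighbours.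

Of this reaction's class 47 reactions are computed by us and summarised on a card (the numbers of one class's reactions, counted together); each is, as drawn, a retro-Diels-Alder loss of carbon dioxide from the bicyclic adduct of a 2-pyrone and an alkyne; they all start from the adduct of 2-pyrone, or a 2-pyrone with one group at position 3, 4, 5 or 6, and a disubstituted alkyne; they have 11 to 15 non-hydrogen atoms in all. Measured from the minimum at the reactant end of the path, every barrier here is an electronic energy at ωB97M-V/def2-TZVP//B3LYP-D3(BJ)/def2-SVP in the gas phase. Eight of ten barriers of the card lie between 16.9 kcal/mol and 21.3 kcal/mol; the median is 19.2 kcal/mol. How far the median of the others carries as an estimate, the members show: left out in turn and given it, they are missed by 1.9 kcal/mol on the mean; for 68% of them it lies within two kcal/mol. The other members' median gives this reaction 19.3 kcal/mol. The calculation on this reaction itself puts the barrier at 19.2 kcal/mol. This barrier lies inside the span in which eight of ten of the card's barriers lie. The estimate came out 0.1 kcal/mol too high, a miss smaller than the card's mean error of 1.9 kcal/mol. At the saddle point, in eight of ten of the card's reactions C3-C2 measures between 1.67 Å and 1.81 Å; the card's estimate is 1.73 Å, the calculated length 1.82 Å; in eight of ten of the card's reactions C5-O1 measures between 1.88 Å and 1.96 Å; the card's estimate is 1.93 Å, the calculated length 1.88 Å.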